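Read as drawn, the reaction `CC(C)/[CH:3]=[S+:5]/[O-:9].Fc1cccc([CH:4]=[CH2:6])c1>>CC(C)[C@H:3]1[S:5][O:9][C@H:4](c2cccc(F)c2)[CH2:6]1` joins a three-atom partner to an alkene. On the partner, C3 carries an isopropyl group and a hydrogen and is double-bonded to S5, which holds O9. On the alkene, C6 is a bare methylene end and C4 carries the 3-fluorophenyl group. Two bonds form, C3-C6 and O9-C4, and these close a ring of five atoms: C3, S5, O9, C4 and C6. In the same step C3-S5 drops to a single bond and C6-C4 drops to a single bond. The second member, `CC(C)/[CH:3]=[S+:5]/[O-:9].C1CC1[CH:4]=[CH2:6]>>CC(C)[C@H:3]1[S:5][O:9][C@H:4](C2CC2)[CH2:6]1`, has the same partner and the same bonds to make, with a cyclopropyl group in place of the 3-fluorophenyl group. The one change sits directly on C4, an atom that gains a bond.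

From the structures one would expect the group on C4 to matter most, since positive character should gather at that carbon. The forecaster expected the aryl ring to stabilise that character by conjugation, but it reasoned that the meta fluorine and a partial loss of conjugation would trim the benefit. The cyclopropyl ring should give weaker donation through its bent bonds, but that donation would carry no such cost. The forecaster concluded that the 3-fluorophenyl member would have the lower barrier; it also guessed the gap between the two.

What follows is electronic energy at ωB97M-V/def2-TZVP on geometries from B3LYP-D3(BJ)/def2-SVP in the gas phase wherever nothing else is named, with each barrier counted from the separated molecules. Each member's transition state is the exo one; the endo paths are not compared here. The blind forecast that the 3-fluorophenyl member would have the lower barrier holds: the barrier in electronic energy above the separated molecules at ωB97M-V/def2-TZVP//B3LYP-D3(BJ)/def2-SVP in the gas phase for the 3-fluorophenyl member, 17.6 kcal/mol, is lower than that for the cyclopropyl member, 18.8 kcal/mol. Next the margin. The blind forecast of 1.5 kcal/mol for the gap by which the 3-fluorophenyl member would lie below the other, both barriers taken in electronic energy above the separated molecules at ωB97M-V/def2-TZVP//B3LYP-D3(BJ)/def2-SVP in the gas phase, came out 0.3 kcal/mol too large, which counts as a hit. In the calculation, the barrier in electronic energy above the separated molecules at ωB97M-V/def2-TZVP//B3LYP-D3(BJ)/def2-SVP in the gas phase of the 3-fluorophenyl member lies 1.2 kcal/mol below that of the cyclopropyl member.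

By bond order is meant the Wiberg bond order in the IAO basis, by charge the IAO charge, at B3LYP-D3(BJ)/def2-SVP. The changed group stands on C4. The bond to ask about there is O9-C4. O9-C4 at the transition state of the cyclopropyl member, 2.36 Å, is shorter than that bond at the transition state of the 3-fluorophenyl member, 2.40 Å. The other bond that forms, at the methylene end, is C3-C6, and the atoms C3, O9 and C6 come up with it. The two members are about the same in the C3-C6 distance, the charge on C3, the charge on O9 and the charge on C6, all at the transition state. Within one member the two forming bonds can be set against each other. At the transition state of the 3-fluorophenyl member, O9-C4 is less advanced than C3-C6. As for the place of the saddle point on the path, the transition state is early in both members. What remains at the transition state is C4 itself, the carbon to which the varied group is attached. The charge on C4 at the transition state of the cyclopropyl member, -0.05 e, is more positive than that at the transition state of the 3-fluorophenyl member, -0.08 e.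

On the product side, the reaction energy in electronic energy between the separate, relaxed molecules of the two sides at ωB97M-V/def2-TZVP//B3LYP-D3(BJ)/def2-SVP in the gas phase for the cyclopropyl member, -36.9 kcal/mol, is lower than that for the 3-fluorophenyl member, -35.7 kcal/mol. Last, the barrier in electronic energy above the separated molecules at B3LYP-D3(BJ)/def2-SVP in the gas phase for the 3-fluorophenyl member, 6.1 kcal/mol, is lower than that for the cyclopropyl member, 7.7 kcal/mol.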